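The bonds to be made and broken can be read from the labelled reaction `C[C@@H:4]([CH3:2])[N+:7](C)(C)[CH-:6]C#N>>C[CH:4]=[CH2:2].C[N:7](C)[CH2:6]C#N`: H2-C6 forms, while H2-C2 and C4-N7 break. The reactant `C[CH:4]([CH3:2])[N+:7](C)(C)[CH-:6]C#N` has a formal positive charge on N7 and a formal negative charge on C6, and C6 also bears the cyano group. Besides C6, N7 holds two methyl groups and C4. C4 bears a methyl group and C2, and C2 carries H2. H2 is thus linked to C6 through the chain of C2, C4 and N7. H2 passes from C2 to C6, C2-C4 rises to a double bond, and N7 parts from C4. On the right stand the alkene `[CH2:2]=[CH:4]C` and the amine `C[N:7](C)[CH2:6]C#N`, in which N7 carries no formal charge and C6 holds the former H2. As drawn, from left to right, this step is an alpha',beta elimination of a free ammonium ylide over five centres, the ylide carbon taking the beta hydrogen, giving an alkene and a tertiary amine.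

The saddle point of this step and the minima on both sides were optimised at B3LYP-D3(BJ)/def2-SVP in gas phase. Single points at B3LYP/def2-SVP and at M06-2X/6-31G(d) use those same structures. How high is the barrier at each of these levels? What does each level give for the whole step? How far does each barrier stand from the one at the level of the geometry?

Energies are given in electronic energy at B3LYP-D3(BJ)/def2-SVP in the gas phase and a barrier is counted from the reactant at its lowest located minimum, unless something else is named. The optimised saddle point carries a barrier of 12.7 kcal/mol in electronic energy above the reactant at its lowest located minimum at B3LYP-D3(BJ)/def2-SVP in the gas phase. The first single point on these structures gives a barrier of 11.3 kcal/mol in electronic energy above the reactant at its lowest located minimum at B3LYP/def2-SVP//B3LYP-D3(BJ)/def2-SVP in the gas phase. The second single point gives a barrier of 22.8 kcal/mol in electronic energy above the reactant at its lowest located minimum at M06-2X/6-31G(d)//B3LYP-D3(BJ)/def2-SVP in the gas phase.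

Now the whole step, from the ylide to the alkene and the amine. The optimised structures give a reaction energy of -18.3 kcal/mol in electronic energy between the separate, relaxed molecules of the two sides at B3LYP-D3(BJ)/def2-SVP in the gas phase. The first single point gives a reaction energy of -27.6 kcal/mol in electronic energy between the separate, relaxed molecules of the two sides at B3LYP/def2-SVP//B3LYP-D3(BJ)/def2-SVP in the gas phase. The second gives a reaction energy of -16.2 kcal/mol in electronic energy between the separate, relaxed molecules of the two sides at M06-2X/6-31G(d)//B3LYP-D3(BJ)/def2-SVP in the gas phase.

Next come the shifts of the barrier against the level of the geometry, in the same order of levels. For the first single point, in electronic energy in the gas phase, the change from B3LYP-D3(BJ)/def2-SVP to B3LYP/def2-SVP//B3LYP-D3(BJ)/def2-SVP lowers the barrier, counted from the reactant at its lowest located minimum, by 1.4 kcal/mol. For the second, in electronic energy in the gas phase, the change from B3LYP-D3(BJ)/def2-SVP to M06-2X/6-31G(d)//B3LYP-D3(BJ)/def2-SVP raises the barrier, counted from the reactant at its lowest located minimum, by 10.1 kcal/mol.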